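We put the step on the board and look at which groups sit where: `CC[C:8]([CH:3]=[CH2:2])=[CH2:9].FC(F)[CH:5]=[O:1]>>CC[C:8]1=[CH:3][CH2:2][C@@H:5](C(F)F)[O:1][CH2:9]1`. The carbonyl carbon C5 carries the difluoromethyl group and a hydrogen, and O1 is double-bonded to it. In the other molecule, C8 carries the ethyl group and stands between C3 and C9, and C2 and C9 are the two methylene ends.

The step drawn here, read from left to right, is a hetero-Diels-Alder reaction of a diene with a heterodienophile.

We can read off what must change. Two bonds form, C2-C5 and C9-O1, and the product carries a six-membered ring. C5-O1 drops to a single bond, C2-C3 drops to a single bond, C8-C9 drops to a single bond, and C3-C8 rises to a double bond.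

How high is the climb, and where does it lead? The forecaster reasoned that the difluoromethyl group would pull electron density from the carbonyl. It expected this to pull the barrier down relative to a plain carbonyl cycloaddition. The forecaster thought the ethyl group would act as a mild donor. For the overall energy, it argued that the strong carbonyl pi bond would make the step less exothermic than an all-carbon case. The new carbon-oxygen sigma bond should partly compensate. Trading two pi bonds for two sigma bonds should still leave the ring product downhill.

We fix our terms now. The setting, unless another is named: electronic energy, ωB97M-V/def2-TZVP//B3LYP-D3(BJ)/def2-SVP, the gas phase, with a barrier measured from the separated molecules.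

The calculation finds a 20.1 kcal/mol barrier in electronic energy above the separated molecules at ωB97M-V/def2-TZVP//B3LYP-D3(BJ)/def2-SVP in the gas phase. The blind forecast of 23.0 kcal/mol for the barrier in electronic energy above the separated molecules at ωB97M-V/def2-TZVP//B3LYP-D3(BJ)/def2-SVP in the gas phase turned out 2.9 kcal/mol too high.

Now we walk along the kinds of energy, one rung at a time. Our next rung is a 22.0 kcal/mol barrier in electronic energy with zero-point energy above the separated molecules at ωB97M-V/def2-TZVP//B3LYP-D3(BJ)/def2-SVP in the gas phase. Next along the ladder stands a 21.1 kcal/mol barrier in enthalpy above the separated molecules at ωB97M-V/def2-TZVP//B3LYP-D3(BJ)/def2-SVP in the gas phase.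

The free energy of activation is the difference in Gibbs energy between the transition state and the separated reactants at a given temperature and standard state.

Our first such number is a 35.3 kcal/mol barrier in free energy (harmonic, 1 atm) above the separated molecules at ωB97M-V/def2-TZVP//B3LYP-D3(BJ)/def2-SVP in the gas phase. With the other treatment of the low modes, we arrive at a 35.9 kcal/mol barrier in free energy (low modes after Grimme, 1 atm) above the separated molecules at ωB97M-V/def2-TZVP//B3LYP-D3(BJ)/def2-SVP in the gas phase. Moving to the other standard state, we have a 33.5 kcal/mol barrier in free energy (harmonic, 1 M) above the separated molecules at ωB97M-V/def2-TZVP//B3LYP-D3(BJ)/def2-SVP in the gas phase. The same move with the treated low modes lands on a 34.0 kcal/mol barrier in free energy (low modes after Grimme, 1 M) above the separated molecules at ωB97M-V/def2-TZVP//B3LYP-D3(BJ)/def2-SVP in the gas phase.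

Where does the step end? We read a reaction energy of -30.1 kcal/mol in electronic energy between the minima at the two ends of the path at ωB97M-V/def2-TZVP//B3LYP-D3(BJ)/def2-SVP in the gas phase. We also have a reaction energy of -28.2 kcal/mol in electronic energy between the minima at the two ends of the path at B3LYP-D3(BJ)/def2-SVP in the gas phase. Our final figure is a reaction energy of -34.4 kcal/mol in electronic energy between the separate, relaxed molecules of the two sides at ωB97M-V/def2-TZVP//B3LYP-D3(BJ)/def2-SVP in the gas phase. The blind forecast of -20.0 kcal/mol for the reaction energy in electronic energy between the separate, relaxed molecules of the two sides at ωB97M-V/def2-TZVP//B3LYP-D3(BJ)/def2-SVP in the gas phase turned out 14.4 kcal/mol too high.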